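The question: in the reaction `C[N-:1][N+:4]#[C:9]C(F)(F)F.CCO[C:3]#[CH:7]>>CCO[c:3]1[c:9](C(F)(F)F)[n:4][n:1](C)[cH:7]1`, which bonds are made and changed, and how high is the barrier of this step?

Two bonds have to be made, C9-C3 and N1-C7, and no bond breaks outright. C9-N4, a triple bond in the drawing of the left-hand molecule, ends as a double bond of the new ring. C3-C7, the triple bond of the alkyne, ends as a double bond of the same ring. N4-N1 is drawn as a single bond on both sides of the arrow.

Now the molecules themselves. `C[N-:1][N+:4]#[C:9]C(F)(F)F` is a nitrile imine, a chain of N1, N4 and C9. N1 carries a methyl group and the formal negative charge, N4 carries the formal positive charge, and C9 carries the trifluoromethyl group. The ends of this chain are N1 and C9, and these two ends are the atoms that take up new bonds. `[CH:7]#[C:3]OCC` is a terminal alkyne: C3 carries the ethoxy group through its oxygen, and C7 carries the one hydrogen on the triple bond. The two carbons of that triple bond are the atoms that meet the ends of the chain.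

The labels say which end goes to which carbon: C9 joins C3, and N1 joins C7. In the product `CCO[c:3]1[cH:7][n:1](C)[n:4][c:9]1C(F)(F)F` the trifluoromethyl group on C9 and the ethoxy group on C3 therefore stand on neighbouring ring atoms, and the methyl group on N1 stands on the ring atom beside C7. This pyrazole ring reads N1, N4, C9, C3, C7 and back to N1, and it carries no formal charges. Both new bonds belong to the same step. At the saddle point the reacting atoms form a ring of five atoms.

Energies are electronic, at B3LYP-D3(BJ)/def2-SVP; the barrier is counted from the complex of the two partners; each number in a solvent rests on single points at the gas-phase geometries and is set against the gas phase; 0.5 kcal/mol or less counts as about the same. The calculation finds a barrier of 12.9 kcal/mol in the gas phase for this step. None of the four media moves the barrier by more than 0.5 kcal/mol: acetonitrile up 0.3 in the conductor-like model and up 0.4 in SMD, toluene up 0.2 and up 0.2: all four count as about the same as in the gas phase. The charges are IAO charges. The labelled atoms are N1, N4 and C9 of the chain and C3 and C7 of the alkyne; at them C9-C3 and N1-C7 form, and C9-N4 and C3-C7 each go from a triple to a double bond as drawn, with N4-N1 joining N4 and N1 on both sides. Signs aside, the labelled atoms bear 0.24 e less charge at the transition state than at the reactant end of the path. Take the 7,221 steps computed alike whose labelled atoms bear over 0.10 e less charge, signs aside, at the transition state: in every 100 of them acetonitrile in the conductor-like model lowers the barrier in 31, leaves it about the same in 37 and raises it in 32; this step is among the 37 with about the same barrier; in SMD acetonitrile leaves this step's barrier about the same.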